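`FC(F)(F)[C:8]#[N+:6][O-:7].COC(=O)[C:9](Br)=[CH2:5]`

The ring to keep in view has five atoms: C8, N6 and O7 from the nitrile oxide, C9 and C5 from the alkene. The reaction as drawn: `FC(F)(F)[C:8]#[N+:6][O-:7].COC(=O)[C:9](Br)=[CH2:5]>>COC(=O)[C@:9]1(Br)[O:7][N:6]=[C:8](C(F)(F)F)[CH2:5]1`. The step drawn here, read from left to right, is a 1,3-dipolar cycloaddition of a nitrile oxide to an alkene.

Reading the left side: in `[O-:7][N+:6]#[C:8]C(F)(F)F`, C8 carries the trifluoromethyl group and is triple-bonded to N6; N6 has the formal plus charge and O7 the formal minus. In `[CH2:5]=[C:9](Br)C(=O)OC`, C9 carries the bromine and the ester group and is double-bonded to the methylene end, C5. Reading the right side: `COC(=O)[C@@:9]1(Br)[CH2:5][C:8](C(F)(F)F)=[N:6][O:7]1` contains a five-membered ring. Going round it as drawn: O7, N6, C8, C5, C9, and back to O7. C8 is double-bonded to N6, and C9 holds bromine, the ester group, O7 and C5. The trifluoromethyl group stays on C8, and the bromine and the ester group stay on C9.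

Two bonds form, C8-C5 and O7-C9. C8-C5 closes one side of the ring, O7-C9 the other. C5-C9 drops to a single bond. C8-N6 goes from triple as drawn to double.

Note for later: by bond order is meant the Wiberg bond order in the IAO basis. Three things are open. How high is the climb from the complex? Where on the stretch of path in which the bonds change does the transition state lie? And do C8-C5 and O7-C9 change together or one after the other? At each point, keep track of the place on the stretch, the energy, and the two distances with their bond orders.

For the energies: the level is B3LYP-D3(BJ)/def2-SVP in the gas phase and the energies are given in electronic energy, unless something else is named; a barrier is counted from the complex of the two partners.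

Location of the saddle point comes next. The transition state comes at 25% of the stretch of the path in which the bonds change, and judged by how far the bond changes have come, the transition state is early.

Now the ring itself: the two new bonds and the energy. At 25% of the stretch of the path in which the bonds change the electronic energy at B3LYP-D3(BJ)/def2-SVP in the gas phase is 12.2 kcal/mol above the complex of the two partners, with C8-C5 at 2.12 Å (bond order 0.32), O7-C9 at 2.61 Å (0.14).

Which of the two new bonds has come further at the saddle point? At the transition state, O7-C9 is less advanced than C8-C5.

The climb itself comes out as a barrier of 12.2 kcal/mol in electronic energy above the complex of the two partners at B3LYP-D3(BJ)/def2-SVP in the gas phase. Beside it stands a barrier of 15.0 kcal/mol in electronic energy above the complex of the two partners at ωB97M-V/def2-TZVP//B3LYP-D3(BJ)/def2-SVP in the gas phase.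

How many stages does the path have? The path has a single stage.

That leaves the question of sequence. Along the path O7-C9 lags behind C8-C5. Bond by bond: C8-C5 is half changed at 34% of the stretch of the path in which the bonds change, and O7-C9 is half changed at 66% of that stretch.

Next stop: the same two distances again, at the other edge of the stretch. At 98% of the stretch of the path in which the bonds change the electronic energy at B3LYP-D3(BJ)/def2-SVP in the gas phase is 33.6 kcal/mol below the complex of the two partners, with C8-C5 at 1.51 Å (bond order 0.99), O7-C9 at 1.54 Å (0.87). At 98% of that stretch the path is not yet at its end: the energy there lies 6.0 kcal/mol above the minimum at the product end of the path. The step has a -39.6 kcal/mol reaction energy in electronic energy between the minima at the two ends of the path at B3LYP-D3(BJ)/def2-SVP in the gas phase. With the geometries unchanged, a better level, ωB97M-V/def2-TZVP, gives this step a reaction energy of -50.1 kcal/mol.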